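How high is the barrier when the amide of this molecule turns about its central bond? We start from the drawing: `C1CC(CC1)Oc1c(cc2c(c1)C[C@H]([C:5]([NH:1][c:4]1nccc[cH:3]1)=[O:6])[N:7]=C2c1ccccc1)OC`

We read a dihydroisoquinoline whose benzene ring carries a methoxy group and a cyclopentyloxy group, and whose imine carbon carries a phenyl ring. Next to the imine nitrogen N7 stands a stereocentre, and that ring carbon holds the carbonyl carbon C5. What happens here is a rotation about the bond from carbon to nitrogen of an N-aryl amide. The moving bond is C5-N1. At the C5 end sit O6 and the stereocentre; at the N1 end sit H1 and C4, and C4 belongs to a pyridine ring, flanked by the ring nitrogen and C3. Both geometries and energies were produced by the neural network potential OrbMol v2.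

The drawing leaves several things open, and we put them up as questions. Which of H1 and C4 faces O6 before the turn, and which faces it afterwards? Does the turn carry H1 out of the amide plane? Does C5-N1 stretch on the way? Does N1 keep its three bonds in a plane? Does H1 stay within reach of N7, across the stereocentre? And does the pyridine ring sit still while the amide turns?

We take the ends of the motion first. At the start C4 stands on the side of O6, and at the end H1 does. The dihedral angle O6-C5-N1-H1 reads 89° in the transition state, against about 180° at the start and about 10° at the end. The dihedral angle O6-C5-N1-C4 goes from about 0° at the start to -126° at the transition state and to about -150° at the end.

We now read the amide core. C5-N1 is 1.36 Å at the start, 1.43 Å at the saddle and 1.37 Å at the end. C5-O6 moves from 1.22 Å at the start to 1.20 Å at the saddle and to 1.22 Å at the end. The angle sum at N1 reads about 350° at the saddle, against 360° at the start and 357° at the end.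

Then we look past the amide, across the stereocentre and out to the pyridine ring. At the start H1···N7 is 2.2 Å, at the saddle point 3.1 Å, at the end 3.9 Å. N1-C4 turns as well on the way, and at the saddle point the twist about N1-C4 (zero when flat) comes to about 45°; it is about 5° at the start and about 40° at the end. The potential stands in for ωB97M-V with def2-TZVPD.

With the shapes on the board, we turn to the energies. Values are gas-phase electronic energy, measured from the starting minimum, unless said otherwise. The path crosses a saddle point 16.3 kcal/mol above the start in electronic energy, and the thermal treatment gives a barrier of 15.9 kcal/mol in free energy at 298 K, low modes treated after Grimme. The path was followed from one starting conformer. The second minimum sits 10.2 kcal/mol above the first in electronic energy, and in free energy at 298 K the end lies at 10.5 kcal/mol against the start. We also write down a return barrier of 6.1 kcal/mol in electronic energy. Only one of the two paths over the top was followed.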